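Start with what sits on the reacting atoms in `O=c1o[cH:2][cH:3][cH:5][cH:7]1.CC(=O)N(C)[CH:9]=[CH2:8]>>CC(=O)N(C)[C@@H:9]1[C@@H:2]2OC(=O)[C@@H:7]([CH:5]=[CH:3]2)[CH2:8]1`. As drawn, from left to right, this step is a Diels-Alder reaction of a 2-pyrone with an alkene. The pyrone is a six-membered ring of five carbons and one oxygen, with the carbonyl oxygen outside the ring. In it, C2 is the ring carbon bonded to the ring oxygen, and C7 is the ring carbon bonded to the carbonyl carbon. C2 and C7 each carry one hydrogen, as do C3 and C5 between them. The other molecule is an amide: its nitrogen carries an acetyl group, a methyl group and a vinyl group. C9 is the vinyl carbon on that nitrogen and has one hydrogen; C8 is the methylene end. The product side is a single molecule. C7-C8 is a new bond, and C2-C9 is a new bond. C8-C9 drops to a single bond, C7-C5 drops to a single bond and C3-C2 drops to a single bond, while C5-C3 rises to a double bond. C2 now holds the ring oxygen, C3, C9 and one hydrogen; C7 holds the carbonyl carbon, C5, C8 and one hydrogen. Three bridges link C2 and C7: ring oxygen with carbonyl carbon, C3 with C5, and C9 with C8. The amide nitrogen sits on C9. One set of geometries, optimised at B3LYP-D3(BJ)/def2-SVP, serves both levels; reaction energies are differences between the separate, relaxed molecules of the two sides; the comparison is of electronic energies in the gas phase. This step's reaction energy reads -11.0 kcal/mol at B3LYP/def2-SVP and -20.6 kcal/mol at B3LYP-D3(BJ)/def2-SVP: the reaction energy shifts by -9.6 kcal/mol. In this class, with 317 steps counted, the median shift is -10.4 kcal/mol, with eight of ten between -12.2 kcal/mol and -8.8 kcal/mol; among those counted, this step lies inside that span. Given a further step of the class, its reaction energy at B3LYP/def2-SVP less 10.4 kcal/mol stands for the one at B3LYP-D3(BJ)/def2-SVP, with a margin of 1.8 kcal/mol, as far as that span reaches from the median; the margin tells how well the one level can stand in for the other in this class, not how accurate either is. Worked on this step, -11.0 kcal/mol less 10.4 kcal/mol makes -21.4 kcal/mol; the calculation at B3LYP-D3(BJ)/def2-SVP has -20.6 kcal/mol; the difference, 0.8 kcal/mol, is inside the margin.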